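Groups first, as drawn in `C/[CH:2]=[C:9](/[OH:4])[C:6](=O)ON>>[H]/[O+:4]=[C-:9]\[CH:2](C)[C:6](=O)ON`: a methyl group and a hydrogen sit on C2, the hydroxyl oxygen O4 sits on C9, and C9 also holds C6, a carbonyl carbon whose second oxygen carries an amino group. The steps classed with this one are steps that start from one molecule, taken from a public data set and computed anew; they share one pattern of bonds with it: a carbon-carbon bond forms, a carbon-carbon bond breaks, a carbon-oxygen single bond becomes a double bond and a carbon-carbon double bond becomes a single bond. Of a structure only the changing bonds, and which of them have an atom in common, decide on membership; 10 non-hydrogen atoms is the largest member's size. The reactant is an enol, with its carbon-carbon double bond between C2 and C9 in a straight chain of four carbons running from the methyl carbon to C6. Four bonds change here. C6 swaps partners across that double bond: C6-C9 breaks and C6-C2 forms. C9-C2 drops to a single bond, and C9-O4 rises to a double bond. At the saddle point C2, C6 and C9 make up a three-membered ring, with O4 outside it. The product is an isomer of the reactant, and its chain is now branched at C2, which has four single bonds: to the methyl group, its hydrogen, C6 and C9. C9 has only two neighbours, C2 and O4, and bears a formal minus charge. O4 bears a formal plus charge alongside its hydrogen. The two barriers are taken from the minimum at the reactant end of the path; one level serves throughout, B3LYP-D3(BJ)/def2-SVP in the gas phase, for geometries and harmonic frequencies too; in this class one molecule passes through the saddle point. Vibrations keep half a quantum each even at absolute zero: the zero-point energy; its change on the way to the saddle point goes into the barrier. This step has an electronic barrier of 67.9 kcal/mol; with zero-point energy it stands at 66.1 kcal/mol: a correction of -1.8 kcal/mol. Among 65 steps of this class the correction runs from -2.5 kcal/mol to -1.4 kcal/mol in four cases of five, with -1.9 kcal/mol as its median; the step told here lies inside that range. Taking 1.9 kcal/mol off the electronic barrier of each of these steps gave the one with zero-point energy to within 0.6 kcal/mol in at least four cases in five: the margin to keep. Tried on this step: 67.9 kcal/mol with 1.9 kcal/mol taken off comes to 66.0 kcal/mol; the calculation gives 66.1 kcal/mol: 0.1 kcal/mol off, inside the margin.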